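Let us stand at the board and read the groups off the reaction as drawn, `[H]/[N:1]=[C:5]([O:8]C)/[C:3](C)=[C:7](/C)O>>C[O:8][C:7](C)(O)[C:3](C)=[C:5]=[NH:1]`. On the left, C5 carries a methoxy group through O8 and is double-bonded to N1, which bears one hydrogen. Next to C5 stands C3 with a methyl group, and C3 is double-bonded to C7. That carbon, C7, holds a methyl group and a hydroxyl group. On the right, the methoxy group sits on C7, beside the hydroxyl and methyl groups, and the chain C3, C5, N1 has two consecutive double bonds. So the methoxy group has moved from C5 to C7. C7-O8 forms and C5-O8 breaks. C7-C3 drops to a single bond and C5-C3 rises to a double bond.

The saddle point and the minima on both sides were optimised at B3LYP-D3(BJ)/def2-SVP, in gas phase, and every other level here is a single point on those geometries. At the saddle point, four of the five labelled atoms form a ring, and a bond that changes only in its computed order, C5-N1, lies outside it. What does the dispersion term do to the barrier? What does M06-2X/def2-TZVP do to it? How high is the barrier at each level, and what separates the two ends of the path?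

Barriers are counted from the minimum at the reactant end of the path; unless something else is named they are given in electronic energy, in the gas phase, at B3LYP-D3(BJ)/def2-SVP. We take the shifts ahead of the barriers, beginning with the dispersion term: at B3LYP-D3(BJ)/def2-SVP, in electronic energy, the D3(BJ) dispersion term moves the barrier, counted from the minimum at the reactant end of the path, by 0.7 kcal/mol, which counts as about the same. For the remaining level on our board, set against B3LYP-D3(BJ)/def2-SVP, M06-2X/def2-TZVP//B3LYP-D3(BJ)/def2-SVP raises the barrier, counted from the minimum at the reactant end of the path, by 5.1 kcal/mol, both in electronic energy in the gas phase.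

Now we write up the barriers themselves, in the same order. For the passage of the methoxy group from C5 to C7, keeping the structures of the saddle point and of the minima on both sides as B3LYP-D3(BJ)/def2-SVP gave them, the barrier in electronic energy above the minimum at the reactant end of the path in the gas phase is 56.2 kcal/mol at B3LYP-D3(BJ)/def2-SVP, 56.9 kcal/mol at B3LYP/def2-SVP and 61.3 kcal/mol at M06-2X/def2-TZVP.

Next come the two ends of the path, the minimum with the methoxy group on C5 and the one with it on C7. The calculation has a reaction energy in electronic energy between the minima at the two ends of the path at B3LYP-D3(BJ)/def2-SVP in the gas phase that comes to 13.1 kcal/mol. Beside it we write a reaction energy in electronic energy between the minima at the two ends of the path at B3LYP/def2-SVP//B3LYP-D3(BJ)/def2-SVP in the gas phase that comes to 14.0 kcal/mol. The third entry on the board is a reaction energy in electronic energy between the minima at the two ends of the path at M06-2X/def2-TZVP//B3LYP-D3(BJ)/def2-SVP in the gas phase that comes to 11.0 kcal/mol.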